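Which bonds have to be made and broken in `N#Cc1ccc([CH2:2][CH2:9][O:5][CH:1]=[O:8])cc1>>N#Cc1ccc([CH:2]=[CH2:9])cc1.[O:5]=[CH:1][OH:8]`? H2-O8 has to form, and H2-C2 and C9-O5 have to break.

As drawn, from left to right, this step is an ester pyrolysis (syn elimination of an acid from a carboxylic or carbonic ester).

What is the starting molecule? `N#Cc1ccc([CH2:2][CH2:9][O:5][CH:1]=[O:8])cc1` is a formate ester. Its alcohol part is a two-carbon chain on a benzene ring. C2 is the ring-bound methylene carbon, and it bears H2 and one other hydrogen. C9 is the second methylene carbon, bound to C2 and to the ester oxygen O5. O5 links C9 to the formyl carbon C1, which carries its own hydrogen and the carbonyl oxygen O8.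

What sits at the reacting atoms beyond these bonds? C2 carries the aryl ring, and that ring has a cyano group para to C2. C9 carries two hydrogens and no other substituent. C1 carries one hydrogen and no carbon substituent.

Which atoms make up the reacting ring? At the saddle point the reacting atoms form a ring of six atoms: H2, C2, C9, O5, C1 and O8.

What is new in the products? C2-C9 rises to a double bond, and the chain becomes the vinyl group of `[CH2:9]=[CH:2]c1ccc(C#N)cc1`, a styrene that keeps its cyano group. O5-C1 rises to a double bond, C1-O8 drops to a single bond, and O8 now bears the former H2. That second product is formic acid, `O=CO`.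

Geometries from B3LYP-D3(BJ)/def2-SVP; on them electronic energies in the gas phase, barriers from the reactant at its lowest located minimum. Between B3LYP/def2-SVP and B3LYP-D3(BJ)/def2-SVP this step's barrier moves by -0.2 kcal/mol: from 45.0 kcal/mol to 44.8 kcal/mol. The 151 steps of its class computed alike show -0.2 kcal/mol in the median for that change, eight of ten between -1.1 kcal/mol and +0.7 kcal/mol: this step lies inside that span. A small median move, -0.2 kcal/mol: what counts on a next step of this class computed alike is the allowance, 0.9 kcal/mol around the barrier at B3LYP/def2-SVP with the median added: it held in eight of ten or more of these steps. For this step too the sum came within the allowance: 44.8 kcal/mol, 0.0 kcal/mol from its barrier at B3LYP-D3(BJ)/def2-SVP; taken as it is, the barrier at B3LYP/def2-SVP misses that at B3LYP-D3(BJ)/def2-SVP by 0.2 kcal/mol; this step is one of the 151 steps counted.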